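`CC(=O)[N-:2]/[N+:7](C)=[N:1]/C1CC1.C[CH:8]=[CH2:6]`

Make N1-C6, make N2-C8, take N1-N7 and C6-C8 down to single bonds: those are your four jobs in the reaction `CC(=O)[N-:2]/[N+:7](C)=[N:1]/C1CC1.C[CH:8]=[CH2:6]>>CC(=O)[N:2]1[N:7](C)[N:1](C2CC2)[CH2:6][C@@H:8]1C`. What do you see on the left? You see a chain of three nitrogens, N2, N7 and N1. N2 carries the acetyl group and a formal negative charge. N7, the middle atom, carries a methyl group and a formal positive charge. N1 carries the cyclopropyl group and is joined to N7 by a double bond. The partner is propene, `[CH2:6]=[CH:8]C`, with its double bond between C6, the methylene end, and C8, the carbon that bears the methyl group.

Which end goes where? You read that off the product, `CC(=O)[N:2]1[C@@H:8](C)[CH2:6][N:1](C2CC2)[N:7]1C`. N1 is joined to C6, and N2 is joined to C8. Each outer nitrogen of the chain has taken one carbon of the alkene, so a five-membered ring closes, with three nitrogens and two carbons in it. Does anything break outright? Nothing does: no atom leaves, and every atom of both reactants turns up in the product. N1-N7 drops to a single bond. C6-C8 drops to a single bond. What becomes of the formal charges? They are gone from the product as drawn, where each of the three nitrogens is neutral and carries three single bonds. The acetyl, methyl and cyclopropyl groups come through untouched. C8 is now a stereocentre, with its hydrogen, its methyl group, C6 and N2 around it. All four changes belong to the same step, and the calculation has one saddle point for it, of endo shape.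

Each number in a solvent rests on single points at the gas-phase geometries, in electronic energy at B3LYP-D3(BJ)/def2-SVP, and is set against the gas phase; the barrier is counted from the complex of the two partners; up to 0.5 kcal/mol counts as about the same. The computed step has a barrier of 14.7 kcal/mol in the gas phase. The conductor-like model raises the barrier by 1.9 kcal/mol in acetonitrile and raises it by 1.1 kcal/mol in toluene. SMD raises the barrier by 1.7 kcal/mol in acetonitrile and raises it by 0.7 kcal/mol in toluene. For each solvent the two continuum models, the conductor-like one and SMD, give barriers within 0.5 kcal/mol of each other. Charges are IAO charges. The labelled atoms are, as drawn, the three chain nitrogens N1, N2 and N7 and the two alkene carbons C6 and C8; at them N1-C6 forms, N2-C8 forms, N1-N7 drops to a single bond and C6-C8 drops to a single bond. Signs aside, the labelled atoms bear 0.29 e less charge at the transition state than at the reactant end of the path. Of every 100 steps computed alike whose labelled atoms bear over 0.10 e less charge, signs aside, at the transition state, acetonitrile in the conductor-like model lowers the barrier in 31, leaves it about the same in 35 and raises it in 34: this step is one of the 34 with the higher barrier; in SMD acetonitrile raises this step's barrier.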